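The bonds to make and break are read off `S(C[C:3]#[CH:4])c1nc2c(c(n1)NCCC#N)ccnc2.[N:2](=[N+:1]=[N-:7])Cc1ccc(F)cc1>>[c:3]1([cH:4][n:2]([n:1][n:7]1)Cc1ccc(F)cc1)CSc1nc(NCCC#N)c2ccncc2n1`. C4-N2 and C3-N7 have to form, and no bond is drawn as breaking.

What happens to the bonds that are there in the reactants? C4-C3 is the triple bond of the alkyne in the reactant and a bond of the new ring in the product. N2-N1 and N1-N7 are the bonds of the azide in the reactant, and in the product they belong to that ring too. As drawn, the step is a cycloaddition of an azide to a terminal alkyne that gives the 1,4-triazole. The ring in the product has five atoms, three of them nitrogen.

Which groups sit on the reacting atoms? C4 carries only its hydrogen. C3 carries the methylene group that ties it to sulfur, and the sulfur leads on to the fused ring system with its cyano-bearing side chain. On the azide, N2 carries the methylene group of the fluorobenzyl unit, N1 stands between N2 and N7 with the formal positive charge, and N7 carries no substituent. The bare alkyne carbon C4 is paired with the substituted nitrogen N2, and the substituted carbon C3 with the bare nitrogen N7. Both geometries and energies are those of OrbMol v2 (a neural network potential). The potential imitates ωB97M-V with def2-TZVPD. Energies and geometries both include a correction from a small network trained on similar steps at the potential's target DFT level.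

Do the two pairs stand equally close at the saddle point? The saddle point shows a C4-N2 length of 2.12 Å and C3-N7 at 2.17 Å. Set beside these stand a C4-N2 distance of 1.35 Å at the product end of the path and a C3-N7 distance of 1.36 Å at the product end.

How much bond does each pair share at the saddle point, and what of the alkyne and azide bonds there? For this question, charges and Wiberg bond orders are those of GFN2-xTB. The forming bonds come out with a bond order of 0.27 for C4-N2 in the transition state and a bond order of 0.26 for C3-N7. The alkyne and azide bonds carry a bond order of 2.57 for C4-C3, a bond order of 1.44 for N2-N1 and a bond order of 2.11 for N1-N7.

How high does the barrier lie, and where does the product lie? For the energies, the zero is the partners' complex, in gas-phase electronic energy. The calculation returns a 26.1 kcal/mol barrier. The step as a whole comes to a -68.9 kcal/mol reaction energy, from one end of the path to the other. A single arrangement and conformer of the partners was followed, and a lower one may exist.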